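Start at the reactant end of the path, before any bond has started to change: two separate molecules, with nothing yet joined between them. The whole change, with its reacting atoms numbered, is `[CH:7]#[N+:4][NH-:3].COC(OC)[CH:8]=[CH2:5]>>COC(OC)[C@H:8]1[CH:7]=[N:4][NH:3][CH2:5]1`. The step drawn here, read from left to right, is a 1,3-dipolar cycloaddition of a nitrile imine to an alkene.

One molecule, `[CH:7]#[N+:4][NH-:3]`, is a chain of three heavy atoms. C7 carries one hydrogen and is triple-bonded to N4. N4 has the formal positive charge. N3, at the other end of the chain, carries one hydrogen and the formal negative charge. Hydrogen is all that this chain bears, at either end.

The other molecule, `[CH2:5]=[CH:8]C(OC)OC`, is a terminal alkene. C5 is a methylene end with two hydrogens. C8 has one hydrogen and one substituent, an acetal carbon with one hydrogen and two methoxy groups. That acetal group is the one substituent on any reacting atom in this step, and its two oxygens stand two bonds away from C8.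

Now to the bonds, reading from the drawings. C7-C8 forms, which joins the carbon end of the chain to the substituted alkene carbon. N3-C5 forms, which joins the nitrogen end of the chain to the methylene end. C7-N4 drops to a double bond. C8-C5 drops to a single bond. The two alkene carbons stay joined, and so do the atoms of the chain.

Between the two ends of the path lies the saddle point, where the reacting atoms C7, N4, N3, C5 and C8 form a ring of five atoms.

The product, `COC(OC)[C@H:8]1[CH:7]=[N:4][NH:3][CH2:5]1`, is drawn with no formal charges. It has a ring of five atoms, running C8, C7, N4, N3, C5 and back to C8. C7 keeps its hydrogen and is double-bonded to N4. N3 keeps its hydrogen. C5 is a ring methylene between N3 and C8. C8 keeps its hydrogen and the acetal group, and it is drawn as a stereocentre with one defined configuration.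

How far have the two new bonds come at the saddle point?

Energies are electronic, at B3LYP-D3(BJ)/def2-SVP in the gas phase, counted from the complex of the two partners; how far a bond has come means the share made of its change in Wiberg bond order between the path's two ends. 11.5 kcal/mol up to the saddle point, -55.1 kcal/mol from end to end of the path. The saddle point has C7-C8 at 2.33 Å (bond order 0.25) and N3-C5 at 2.37 Å (bond order 0.24). The 273 steps of its class, computed alike, have a median of 23% for how far the two forming bonds have come at the saddle point, and eight of ten lie between 19% and 26%; here it is 25% on the mean: this step lies at the upper edge of that span, within a point of its end. Cut in two at their median reaction energy, -56.0 kcal/mol, these steps part so: the more downhill half has its saddle points at a median of 22%, the other half at 25%: in this class the bonds have come less far at the saddle points of the more downhill steps; this step is of the less downhill half. Three classes computed alike, in the order of their median reaction energies, each with that median and with the median of how far the bonds have come at its saddle points: this step's own class, 273 steps: -56.0 kcal/mol, 23%; 53 steps of the kind a [2+2] cycloaddition of a ketene with an alkene to a cyclobutanone: -28.4 kcal/mol, 41%; 90 steps of the kind a retro-Diels-Alder loss of an alkyne from a 7-oxanorbornadiene to a furan: +11.2 kcal/mol, 60%. On a next step of this step's class allow for 4 points to either side of the class's median: eight of ten or more of its steps lie within that; less far the more downhill that next step is.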